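Consider the rearrangement `C[NH:9][C:3](=O)[N:6]=[C:2](N)N>>C[NH:9][C:2](N)(N)[N:6]=[C:3]=O`, treated at B3LYP/def2-SVP on geometries from B3LYP-D3(BJ)/def2-SVP in the gas phase. What is the barrier, as electronic energy counted from the minimum at the reactant end of the path, and how long is each forming or breaking bond at the transition state?

The drawn structures fix the bookkeeping. The methylamino nitrogen N9 is attached to the carbonyl carbon C3 in the reactant and to the diamino carbon C2 in the product. N9-C2 forms and N9-C3 breaks. N6 bridges both carbons throughout, so the reacting atoms close a ring of four. Two questions remain open. How are the two bonds to N9 balanced at the saddle point? Where along the path does that point lie?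

On the balance, N9-C2 at the transition state, 1.76 Å, is longer than N9-C3, 1.59 Å. By bond order, N9-C2 has come 60% of the way from its reactant to its product Wiberg bond order at the transition state, and N9-C3 has come 36% of the way from its reactant to its product Wiberg bond order. On position, this is a central transition state. For the climb, this level of theory gives a barrier of 39.7 kcal/mol in electronic energy above the minimum at the reactant end of the path at B3LYP/def2-SVP//B3LYP-D3(BJ)/def2-SVP in the gas phase.

To sum up, the barrier is 39.7 kcal/mol in electronic energy, counted from the reactant, at B3LYP/def2-SVP in the gas phase. At the saddle point N9-C2 is 1.76 Å and N9-C3 is 1.59 Å.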